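Start with what the forecaster could see: the two drawn molecules, the list of bonds that change, and the question. No energy, no length and no bond order of the calculation lay before it. Here is the reaction as drawn: `CO[B:7](OC)[CH2:2][CH:4]=[CH2:9].C[CH:1]=[O:6]>>CO[B:7](OC)[O:6][C@H:1](C)[CH2:9][CH:4]=[CH2:2]`. To fix the names, partner A is `[CH2:9]=[CH:4][CH2:2][B:7](OC)OC`, which bears C2, C4, B7 and C9, and partner B is `C[CH:1]=[O:6]`, which bears C1 and O6. Read the drawing with me. C9-C1 forms and B7-O6 forms, while C2-B7 breaks. The six reacting atoms close a ring at the transition state, and its shape is a chair.

How did the forecast run? The forecaster reasoned that the lone pairs of the two methoxy oxygens feed the empty orbital on boron. It thought that binding O6 should therefore cost something, so the barrier would not be tiny. The forecaster held that the ring arrangement would still keep the cost down, and it judged that the small aldehyde should remain a good partner for the alkene end. On the lengths, the forecaster pictured the boron-oxygen contact as the most advanced event, since it thought that this donation would activate the carbonyl group. It expected that contact to be close to a dative bond already. The carbon-boron bond should, in the forecaster's view, be stretched only slightly from its normal length, since it was thought to break as the new alkene develops. Weighing an advanced contact against the other two changes, the forecaster concluded that the transition state would be central.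

Now the calculation. What does the saddle point look like? It gives 2.29 Å for C9-C1 and 1.59 Å for B7-O6 and 1.72 Å for C2-B7 at the transition state. For reference, the same path has C2-B7 at 1.59 Å at the reactant end of the path and B7-O6 at 1.37 Å at the product end of the path. Before we ask how far each bond has come, a word on terms: by bond order is meant the Wiberg bond order in the IAO basis, by charge the IAO charge, at B3LYP-D3(BJ)/def2-SVP. With that settled, B7-O6 has made 57% of its change in bond order at the transition state, and C2-B7 has made 25% of its change in bond order. The new carbon-carbon bond has its own figure: C9-C1 has made 29% of its change in bond order. Over the whole set, on average the three forming and breaking bonds stand at 37% of their change in bond order. As for the course of the path, along the path the bonds change in one stage.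

How high is the climb? First the convention: energies are given in electronic energy at M06-2X/def2-TZVP//B3LYP-D3(BJ)/def2-SVP in the gas phase, unless something else is named, and a barrier is counted from the complex of the two partners. The calculation gives a barrier of 10.6 kcal/mol in electronic energy above the complex of the two partners at M06-2X/def2-TZVP//B3LYP-D3(BJ)/def2-SVP in the gas phase. Beyond the saddle point it gives a reaction energy of -39.3 kcal/mol in electronic energy between the minima at the two ends of the path at M06-2X/def2-TZVP//B3LYP-D3(BJ)/def2-SVP in the gas phase.

Now take the guesses one at a time. On the boron-oxygen distance, the blind forecast of 1.60 Å for B7-O6 at the transition state came out 0.01 Å too long, which counts as a hit. On the carbon-boron distance, the forecast of 1.70 Å for C2-B7 came out 0.02 Å too short, which counts as a hit. On the place of the saddle point along the path, the blind forecast that the transition state would be central does not hold: the transition state is early. On the energy, the blind forecast of 15.0 kcal/mol for the barrier in electronic energy above the complex of the two partners at M06-2X/def2-TZVP//B3LYP-D3(BJ)/def2-SVP in the gas phase came out 4.4 kcal/mol too high.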